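I start at the reactant end of the path, and I start with the drawing. The reaction as drawn is `CC(C)O[C:8]([N-:7][N+:3]#[C:4]C)=[O:2]>>CC(C)O[c:8]1[n:7][n:3][c:4](C)[o:2]1`. As drawn, from left to right, this step is a ring closure of an N-acyl nitrile imine to a 1,3,4-oxadiazole. The ring closes through the carbonyl oxygen of the alkoxycarbonyl group on nitrogen, not through that group's alkoxy oxygen.

I read the left side atom by atom. C4 carries a methyl group. C4 is triple-bonded to N3, and N3 bears the positive formal charge. N3 is joined to N7, which bears the negative formal charge. N7 is joined to C8. C8 holds two oxygens: O2 by a double bond, and the alkoxy oxygen by a single bond. That alkoxy oxygen carries an isopropyl group. The chain from C4 through N3, N7 and C8 to O2 is open, with C4 and O2 at its two ends. I commit to that reading.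

Now the right side. The product `Cc1nnc(OC(C)C)o1` holds a ring of five atoms. The formal charges are gone from the drawing. The methyl group and the alkoxy group stay on as substituents of that ring.

One bond forms: C4-O2. The bond orders are of Wiberg's kind, in the IAO basis and the charges are IAO charges. In the drawing, C8-O2 drops to a single bond and N7-C8 rises to a double bond. C4-N3 is drawn triple on the left and drops to a double bond on the right.

Now I walk the path. Energies are given in electronic energy at B3LYP-D3(BJ)/def2-SVP in the gas phase, unless something else is named, and a barrier is counted from the minimum at the reactant end of the path. I look at C4 and O2 and note where they stand. At 3% of the stretch of the path in which the bonds change the electronic energy at B3LYP-D3(BJ)/def2-SVP in the gas phase is 10.0 kcal/mol above the minimum at the reactant end of the path, with C4-O2 at 2.47 Å (bond order 0.09).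

Where does the transition state lie? The transition state comes at 32% of the stretch of the path in which the bonds change. What do C4 and O2 show at that point? At 32% of the stretch of the path in which the bonds change the electronic energy at B3LYP-D3(BJ)/def2-SVP in the gas phase is 12.0 kcal/mol above the minimum at the reactant end of the path, with C4-O2 at 2.18 Å (bond order 0.25).

How high is the barrier? The calculation gives a barrier of 12.0 kcal/mol in electronic energy above the minimum at the reactant end of the path at B3LYP-D3(BJ)/def2-SVP in the gas phase. Beside it stands a barrier of 9.3 kcal/mol in electronic energy above the minimum at the reactant end of the path at ωB97M-V/def2-TZVP//B3LYP-D3(BJ)/def2-SVP in the gas phase.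

How far has the bond change come at the transition state? Judged by how far the bond change has come at the transition state, 21% (under 40% early, over 60% late), the transition state is early; the per cent of the stretch says where it lies on the way, which is another measure. I note the shape of the path as a plain fact: along the path the bonds change in one stage.

Where does C4-O2 reach the middle of its change? C4-O2 is half changed at 60% of the stretch of the path in which the bonds change.

I look at C4 and O2 once again. At 100% of the stretch of the path in which the bonds change the electronic energy at B3LYP-D3(BJ)/def2-SVP in the gas phase is 12.0 kcal/mol below the minimum at the reactant end of the path, with C4-O2 at 1.45 Å (bond order 0.97). At 100% of that stretch the path is not yet at its end: the energy there lies 6.4 kcal/mol above the minimum at the product end of the path. The step has a reaction energy in electronic energy between the minima at the two ends of the path at B3LYP-D3(BJ)/def2-SVP in the gas phase that comes to -18.4 kcal/mol. With the geometries unchanged, a better level, ωB97M-V/def2-TZVP, gives this step a reaction energy of -26.7 kcal/mol.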